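Notes to self, starting from the drawing, `C[N@+:1](Cc1ccccc1)([CH2:5][C:6]#[CH:9])[O-:2]>>C[N:1](Cc1ccccc1)[O:2][CH:9]=[C:6]=[CH2:5]`: N1 carries four groups, namely a methyl group, a benzyl group, the oxygen O2 and a propargyl chain bonded through its methylene carbon C5. As drawn, from left to right, this step is a [2,3] shift of propargylamine N-oxides to O-allenyl hydroxylamines. The reactant is a neutral molecule with two formal charges, plus on N1 and minus on O2, and O2 is bonded to N1 alone. Along the chain, C5 bears two hydrogens, C6 bears none, and C9 is the alkyne end with one hydrogen. C6 and C9 are joined by a triple bond. Counting through N1 and the chain, O2 and C9 are four bonds apart. In this step C9-O2 forms and C5-N1 breaks. C6-C5 rises to a double bond, and C9-C6, triple in the reactant, drops to a double bond. The product has lost both formal charges: N1 is a neutral nitrogen, O2 now links N1 to C9, and C9, C6 and C5 make up a new allene unit ending in a methylene group at C5. Harmonic frequencies, geometries and energies all come from B3LYP-D3(BJ)/def2-SVP; an ideal gas, 1 atm, 298.15 K; both barriers are heights above the reactant at its lowest located minimum; throughout this class one molecule passes through the saddle point. Zero-point energy, thermal enthalpy and entropy all change on the way up; the first two changes, and minus the temperature times the third, make the electronic barrier a free energy of activation. This step's barrier: 17.2 kcal/mol in electronic energy, 15.2 kcal/mol in free energy; the correction is -2.0 kcal/mol. One molecule keeps its translation and nearly all its rotation: the entropy term alone comes to -0.3 kcal/mol. With 36 of the class's steps counted the median correction is -1.8 kcal/mol; four in five range from -2.1 kcal/mol to -0.8 kcal/mol; the step told here lies inside that range. Expect a further step's barrier in free energy to be its electronic barrier less 1.8 kcal/mol, with a margin of 1.0 kcal/mol, as in at least four of five counted steps of the class. 17.2 kcal/mol less 1.8 kcal/mol leaves 15.4 kcal/mol; computed: 15.2 kcal/mol; the gap, 0.2 kcal/mol, lies inside the margin. With the geometries unchanged, a better level, ωB97M-V/def2-TZVP, gives this step an electronic barrier of 26.0 kcal/mol.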